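A: The forecaster saw the two drawn structures, the list of bonds that change, the level and the medium. It saw no number of the calculation.

B: Then lay out the structures.

A: The reactant is `CC(C=O)NC(=O)O`, with labels `CC(N[C:4](=O)[OH:9])[CH:5]=O`. C4 is the carbon of the carbamic acid group and carries the hydroxyl oxygen O9. C5 is the aldehyde carbon and carries H5. The product is `CC(NC=O)C(=O)O`, a single molecule.

B: And between the two pictures?

A: Four bonds change. C4-H5 forms and C5-O9 forms. C5-H5 breaks and C4-O9 breaks. The four reacting atoms make a ring of four at the transition state.

B: What did the forecaster make of that ring?

A: The forecaster reasoned that both carbonyl carbons would have to become partly tetrahedral at once. It reasoned that the nitrogen beside C4 should make that carbon a poor taker of a hydride. The forecaster thought that the carbon-oxygen bond to be given up should be a strong one. It reasoned that nothing in the gas phase would steady the charges of such an arrangement. The forecaster concluded that the barrier should be very large among barriers.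

B: And the look of the transition state?

A: The forecaster judged that the exchange should be close to thermoneutral. It reasoned that a hydrogen swapped between two carbonyl carbons would make a nearly symmetric case. The forecaster concluded that the transition state should be central. It expected the two distances from H5 to be close to each other, and it expected the forming one to be slightly the longer.

B: Now the geometry. What does the saddle point show?

A: The calculation gives lengths of 1.83 Å for C4-H5 and 1.55 Å for C5-O9 and 1.21 Å for C5-H5 and 2.12 Å for C4-O9 at the transition state.

B: Lengths alone say little about bonding. Which measure do you use?

A: Here by bond order is meant the Wiberg bond order in the IAO basis, by charge the IAO charge, at B3LYP-D3(BJ)/def2-SVP on the data set's geometries. For the two bonds to oxygen the calculation gives a bond order of 0.71 for C5-O9 at the transition state and a bond order of 0.21 for C4-O9. For the two bonds to H5 it gives a bond order of 0.68 for C5-H5 and a bond order of 0.16 for C4-H5.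

B: How far has each oxygen bond changed?

A: On the oxygen side: C4-O9 has made 81% of its change in bond order, and C5-O9 has made 65% of its change in bond order.

B: And the two bonds to H5?

A: For these the shares are as follows: C5-H5 has made 24% of its change in bond order, and C4-H5 has made 18% of its change in bond order.

B: How does oxygen stand against hydrogen at C5?

A: At the transition state, C5-H5 is less advanced than C5-O9. Over the whole ring, on average the four forming and breaking bonds stand at 47% of their change in bond order at the transition state, and the calculation gives a synchronicity of 0.63 at the transition state.

B: Where does the charge sit?

A: The calculation puts a charge of -0.56 e on O9 at the transition state and a charge of 0.51 e on C4, with a charge of 0.03 e on H5.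

B: Then the energies. By what convention?

A: In what comes next, energies are given in electronic energy at B3LYP-D3/TZVP in the gas phase, unless something else is named, and a barrier is counted from the reactant as the data set optimised it on its own. The energies are the RGD1 data set's own, at B3LYP-D3/TZVP; the set assigned the saddle point to this reaction with a trained classifier and reports no path followed from it at a DFT level; bond orders and charges are ours, at B3LYP-D3(BJ)/def2-SVP on the data set's geometries.

B: How high is the climb?

A: The calculation gives a barrier in electronic energy at B3LYP-D3/TZVP in the gas phase (above the reactant as the data set optimised it on its own) that comes to 77.1 kcal/mol.

B: And the balance of the two sides?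

A: It gives a reaction energy in electronic energy at B3LYP-D3/TZVP in the gas phase (between the molecules of the two sides, each as the data set optimised it on its own) that comes to -5.4 kcal/mol. At this level the exchange lies further downhill than the forecaster's guess of close to thermoneutral. For the way back there is a reverse barrier in electronic energy at B3LYP-D3/TZVP in the gas phase (above the product as the data set optimised it on its own) that comes to 82.5 kcal/mol.

B: Go through the verdicts, item by item.

A: On the barrier: the blind forecast of 70.0 kcal/mol for the barrier in electronic energy at B3LYP-D3/TZVP in the gas phase (above the reactant as the data set optimised it on its own) was 7.1 kcal/mol too low.

B: On the position of the transition state?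

A: The blind forecast that the transition state would be central holds: the transition state is central.

B: The breaking bond to H5?

A: On C5-H5: the blind forecast of 1.36 Å for C5-H5 at the transition state was 0.15 Å too long, which counts as a hit.

B: And the forming one?

A: On C4-H5: the forecast of 1.42 Å for C4-H5 was 0.41 Å too short.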